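`COC(=O)O[C@H]1C[C@@H:5]2[N:4]=[N:9][C@@:3]1(C)[N:8]=[N:2]2>>COC(=O)O[C@H]1C[CH:5]=[N:4][N:9]=[C:3]1C.[N:2]#[N:8]`

`C[C@@:3]12CC[C@@H:5]([N:4]=[N:9]1)[N:2]=[N:8]2>>C[C:3]1=[N:9][N:4]=[CH:5]CC1.[N:2]#[N:8]`

The two reactions drawn here belong to one class: read from left to right, each is a retro-Diels-Alder loss of dinitrogen from the bridged adduct of an azine and an alkene or allene.

One group separates the two structures: the methoxycarbonyloxy member carries a methoxycarbonyloxy group on the ring carbon bonded to C3, and the hydrogen member has a hydrogen atom in its place. Each reactant is a bicyclic molecule with C3 and C5 as bridgehead carbons. Three bridges link these two atoms: N4 and N9, joined by a double bond; N2 and N8, joined by a double bond; and a two-carbon chain. C3 also bears a methyl group, and C5 bears a hydrogen atom. In both members, C3-N8 and N2-C5 break, and no new pair of atoms is joined. N8-N2 rises to a triple bond and departs as dinitrogen. C3-N9 and C5-N4 each rise to a double bond, while N4-N9 drops to a single bond. The carbon that bears the changed group has no bond that breaks: it stands next to C3, and a methylene carbon lies between it and C5. The other product in each member is a six-membered ring made up of C3, N9, N4, C5 and the two chain carbons.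

Each structure is the one optimised at B3LYP-D3(BJ)/def2-SVP, whatever the level of its energy; a barrier means, for both members, the height above the reactant at its lowest located minimum; electronic energy and the gas phase apply to every barrier here; which barrier is the lower is said only for gaps over 1.0 kcal/mol. At B3LYP-D3(BJ)/def2-SVP, the methoxycarbonyloxy member has a barrier of 8.5 kcal/mol and the hydrogen member one of 9.8 kcal/mol, a gap of 1.3 kcal/mol with the methoxycarbonyloxy member as the lower. The barriers at B3LYP-D3(BJ)/def2-TZVP are 7.4 kcal/mol for the methoxycarbonyloxy member and 8.6 kcal/mol for the hydrogen member; between the two lies a gap of 1.2 kcal/mol, the methoxycarbonyloxy member being the lower. From B3LYP-D3(BJ)/def2-SVP to B3LYP-D3(BJ)/def2-TZVP the methoxycarbonyloxy member's barrier moves by -1.1 kcal/mol and the hydrogen member's by -1.2 kcal/mol; with its sign, as the hydrogen member's barrier less the methoxycarbonyloxy member's, the gap reads +1.3 kcal/mol and then +1.2 kcal/mol: a move of 0.1 kcal/mol. Taking the counted pairs of the class together, 416 pairs of 385 reactions, a gap moves by 0.1 kcal/mol in the median where a barrier moves by 1.3 kcal/mol (sizes alone), and by 0.3 kcal/mol or less in eight pairs of ten; where the gap is called at B3LYP-D3(BJ)/def2-SVP, in 71 pairs, the order holds at B3LYP-D3(BJ)/def2-TZVP in 55, turns in none and is too close to call in 16; this pair is among those counted. As for a further pair of this class, carry the gap over from B3LYP-D3(BJ)/def2-SVP to B3LYP-D3(BJ)/def2-TZVP unchanged and allow 0.3 kcal/mol, which covers eight cases of ten; a single barrier is another matter: its median move, 1.3 kcal/mol, is at least twice the gap's, 0.1 kcal/mol; none of these numbers says how accurate either level is. For this pair the gap's move is 0.1 kcal/mol: within the 0.3 kcal/mol that covers eight cases of ten; the methoxycarbonyloxy member has the lower barrier at B3LYP-D3(BJ)/def2-SVP and at B3LYP-D3(BJ)/def2-TZVP alike: the order holds.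

How often such an estimate holds was counted on some computed cases of the class; for further cases it may hold less often.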